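Notes to self on `C[O:3][CH2:6][C@:5](C)(N)[CH2:1]N>>C[O:3][C@:5](C)(N)[CH2:6][CH2:1]N`. On seeing the structures, the forecaster thought of a swap of two groups across the link between C5 and C6. The drawn structures say this much: in `C[O:3][CH2:6][C@:5](C)(N)[CH2:1]N` the methoxy oxygen O3 is attached to C6 and the aminomethyl carbon C1 is attached to C5, and in `C[O:3][C@:5](C)(N)[CH2:6][CH2:1]N` they have traded places. C6-O3 breaks and C5-C1 breaks. C5-O3 forms and C6-C1 forms. The reacting atoms make a ring of four atoms at the transition state.

How the forecast went from there. The forecaster pictured both migrating groups bridging the two carbons while they pass. It reasoned that a double migration across saturated carbons should be very demanding. It thought that nothing in the molecule would relieve this, since the carbons are saturated and the amino groups were mistakenly thought to be badly placed to steady any charge at the bridging atoms; in fact they sit directly on C1 and C5, where their lone pairs can steady a positive charge. The lone pairs on the oxygen were expected to help it bridge, and the forecaster judged that this help would bring the barrier down only somewhat. On the lengths, the forecaster argued that a carbon bridging two carbons should stay distant from both, so the new carbon-carbon contact was expected to be long. The oxygen was expected to bridge more tightly, so the forecaster guessed a shorter value for the breaking carbon-oxygen bond. Finally, the forecaster assumed that the two isomers would be about equally stable, so the transition state should be central.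

Now the geometry. The optimised saddle point has C6-C1 measuring 2.06 Å at the transition state, against C6-C1 measuring 1.53 Å at the product end of the path. For this forming bond, the blind forecast of 2.12 Å for C6-C1 at the transition state is 0.06 Å longer than the calculated value and counts as a hit. The ether bond that is given up starts as C6-O3 measuring 1.40 Å at the reactant end of the path, and the saddle point shows C6-O3 measuring 1.96 Å at the transition state. The forecast of 1.95 Å for C6-O3 is 0.01 Å shorter than the calculated value and counts as a hit. The other two distances, for completeness, are C5-O3 measuring 2.45 Å and C5-C1 measuring 2.31 Å.

Next question: how high is the climb? Convention for what comes next: the level is ωB97M-V/def2-TZVP//B3LYP-D3(BJ)/def2-SVP in the gas phase and the energies are given in electronic energy, unless something else is named; a barrier is counted from the minimum at the reactant end of the path. The calculation gives a barrier of 87.2 kcal/mol in electronic energy above the minimum at the reactant end of the path at ωB97M-V/def2-TZVP//B3LYP-D3(BJ)/def2-SVP in the gas phase. On the height, the blind forecast of 58.0 kcal/mol for the barrier in electronic energy above the minimum at the reactant end of the path at ωB97M-V/def2-TZVP//B3LYP-D3(BJ)/def2-SVP in the gas phase lies 29.2 kcal/mol under the calculated value. The end points are separated by a reaction energy of -4.4 kcal/mol in electronic energy between the minima at the two ends of the path at ωB97M-V/def2-TZVP//B3LYP-D3(BJ)/def2-SVP in the gas phase. At this level, the step is more downhill than the forecaster's guess of about equally stable isomers implied.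

Last question: how far have the bonds come at the top? A note on definitions: charges are IAO charges and bond orders are Wiberg bond orders in the IAO basis, at B3LYP-D3(BJ)/def2-SVP. Of the two breaking bonds, C5-C1 stands at 79% of its change in bond order at the transition state, and C6-O3 stands at 68% of its change in bond order. Of the two forming bonds, C6-C1 stands at 43% of its change in bond order, and C5-O3 stands at 8% of its change in bond order. As for the sequence, along the path C6-C1 changes before C5-O3, and the path runs in one stage. The oxygen carries -0.37 e on O3 at the reactant end of the path and -0.64 e on O3 at the transition state. Over the whole set, the four forming and breaking bonds have made 49% of their change in bond order on average. Regarding where the saddle point sits, the blind forecast that the transition state would be central holds: this is a central transition state.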